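Groups next to the metal first, and here is the step: `c1ccc2c3c(ccc2c1)[C:5](=[O:1])CC1(CCNCC1)O3.[IrH+:3]<-1<-2<-3<-45(<-[c]6([c]1(C)[c]2(C)[c]4([c-]63C)C)C)<-[NH2:7]CC[N:6]5S(c1ccc(C)cc1)(=O)=O>>c1ccc2c3c(ccc2c1)[C@@H:5]([OH:1])CC1(CCNCC1)O3.[Ir+:3]1<-2<-3<-4<-5(<-[c]6([c]5([c]2(C)[c]4(C)[c-]36C)C)C)[NH:7]CC[N:6]1S(c1ccc(cc1)C)(=O)=O`. The ligands on Ir3 at the start include pentamethylcyclopentadienyl and a tosylated ethylenediamine. H3 sits on Ir3 as well, and I read N7 as an amine nitrogen carrying H7. C5 carries O1 as a ketone, in a ring fused to naphthalene, and a piperidine ring sits at the spiro carbon. What happens here is the reduction of a carbonyl group by an iridium hydride and the amine bound beside it. By the drawing, C5-H3 and O1-H7 form while Ir3-H3 and N7-H7 break. The whole is neutral, as the charges drawn on the metal and on its ring cancel. At the start and at the end the two molecules make up a single complex. A neural network potential named OrbMol v2 provided both energies and geometries. In the arrangement computed, the aromatic ring on C5 faces the ring ligand of Ir3.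

The forecaster saw the drawing, the kind of step, the method and a note on the starting form, but no number. The forecaster reasoned that the methylated ring pushed electron density onto iridium and made the bond to H3 hydridic. It took the sulfonyl group on N6 as a withdrawing group that helped stabilise the unsaturated metal left behind and made the proton on N7 moderately acidic. It judged the carbonyl a weaker acceptor than a simple ketone, with C5 conjugated to the fused aromatic system and the ring oxygen donating further density, though the attractive contact between the aromatic ring and the methylated ligand offset part of that effect. It pictured a concerted but asynchronous passage, with H3 reaching C5 first while a hydrogen bond from N7-H7 held O1, and the proton following afterwards. With little charge separation to penalise, it took the barrier from the bound start to be modest. The lost carbonyl conjugation and the unsaturated amido metal, set against the new bonds to hydrogen and a hydrogen bond from the alcohol to the amido nitrogen, left the step slightly uphill in its view. It placed the saddle point fairly late for hydride departure, with the deactivated ketone keeping C5-H3 long.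

Now the numbers. OrbMol v2 aims to copy ωB97M-V/def2-TZVPD; a small network taught at this level on similar steps corrected the electronic energies. Electronic energies hold no zero-point energy, while a hydrogen moves in this step. The scale is gas-phase electronic energy, from the starting minimum. I reach a saddle point 23.7 kcal/mol above the start. The start is one located arrangement of the partners, in one conformer, which need not be the lowest. For the barrier the guess came to 11.0 kcal/mol, 12.7 kcal/mol too low. The second minimum sits 10.0 kcal/mol above the first. For the end minus the start the forecast stood at 3.0 kcal/mol, 7.0 kcal/mol too low. That leaves a return barrier of 13.7 kcal/mol.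

Where does the hydride stand at the top? The hydride still bridges metal and carbon at the saddle point, nearer to carbon, while the proton is on the move. Ir3-H3 is 1.59 Å at the outset and 1.89 Å at the top. The guess for Ir3-H3 at the saddle, 1.72 Å, turned out 0.17 Å too short. C5-H3 goes from 1.25 Å at the top to 1.10 Å at the finish. The guess for C5-H3 in the transition state, 1.55 Å, was 0.30 Å too long. At the top the angle Ir3-H3-C5 comes to 154°. I follow H7 next. N7-H7 is 1.02 Å at the outset and 1.16 Å at the top. The angle N7-H7-O1 is 166° at the top. No length is given for O1-H7 at the saddle, where the method is less sure. At the finish O1-H7 comes to 0.98 Å. I check the frame last. O1-C5 is 1.22 Å at the outset, 1.32 Å at the top and 1.41 Å at the finish. Ir3-N7 is 2.10 Å at the top, against 2.15 Å at the outset and 1.98 Å at the finish. Ir3-N6 runs from 2.13 Å through 2.08 Å at the top to 2.01 Å.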